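Start with what sits around the reacting atoms in `Fc1c(F)c(F)c(CC[S@@H+:7][SiH2-:3])c(F)c1F>>Fc1c(F)c(F)c(CC[S:7][SiH3:3])c(F)c1F`. On the left, S7 carries three things: H7, Si3 and a two-carbon chain that ends in a benzene ring with five fluorines on it. Si3 holds two hydrogens of its own besides S7. S7 is drawn with a formal plus charge and Si3 with a formal minus. On the right both formal charges are gone, S7 has two bonds, and Si3 holds three hydrogens.

The step drawn here, read from left to right, is a shift of a hydrogen from sulfur to silicon in the Lewis adduct of a silylene with a single thiol molecule, the second half of the insertion into the S-H bond, computed in the gas phase.

Two bonds are at stake: Si3-H7 forms and S7-H7 breaks. Si3-S7 is drawn single on both sides. No bond in the chain or the ring changes in the drawing. All the action is on one hydrogen crossing between two neighbouring atoms, and that leaves plain questions. How long are the two bonds at the saddle point? How far has each come there? Which atom gives up electrons? What does the step cost, and where does it end?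

Take the lengths. The optimised structures have S7-H7 measuring 1.35 Å at the reactant end of the path and Si3-H7 measuring 1.49 Å at the product end of the path. Between those two ends, the saddle point has lengths of 1.67 Å for Si3-H7 and 1.60 Å for S7-H7 at the transition state.

For the next questions, bond orders are Wiberg bond orders in the IAO basis and charges are IAO charges, at B3LYP-D3(BJ)/def2-SVP. How far has each bond come? The saddle point carries Si3-H7 with a bond order of 0.52 at the transition state and S7-H7 with a bond order of 0.46. Si3-H7 has made 56% of its change in bond order, and S7-H7 has made 55% of its change in bond order. Si3-H7 and S7-H7 are about equally far along at the transition state, with a synchronicity of 0.99 at the transition state. The link between the two heavy atoms has a number too, Si3-S7 with a bond order of 0.77 at the transition state.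

Where does this structure lie on the road from left to right? The saddle point is central, and the path has a single stage.

Now the electrons. The calculation sets a charge of -0.08 e on Si3 at the reactant end of the path beside a charge of 0.17 e on Si3 at the transition state. On the sulfur side, the same comparison is a charge of 0.21 e on S7 at the reactant end of the path beside a charge of -0.03 e on S7 at the transition state.

Then comes the price of the step, the thing a synthetic chemist asks about straight away. The setting, unless another is named: free energy (low modes after Grimme, 1 atm), ωB97M-V/def2-TZVP//B3LYP-D3(BJ)/def2-SVP, the gas phase, with a barrier measured from the minimum at the reactant end of the path. The calculation gives this step a barrier that comes to 15.2 kcal/mol in free energy (low modes after Grimme, 1 atm) above the minimum at the reactant end of the path at ωB97M-V/def2-TZVP//B3LYP-D3(BJ)/def2-SVP in the gas phase. Where does it end? The step closes with a reaction energy of -45.7 kcal/mol in free energy (low modes after Grimme, 1 atm) between the minima at the two ends of the path at ωB97M-V/def2-TZVP//B3LYP-D3(BJ)/def2-SVP in the gas phase.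

What does a solvent do to the climb? The barrier, counted from the reactant at its lowest located minimum, rises by 4.0 kcal/mol on the way from the gas phase into the SMD (solvation model based on density) continuum model of acetonitrile, at B3LYP-D3(BJ)/def2-SVP, in electronic energy. With a second solvent, the barrier, counted from the reactant at its lowest located minimum, rises by 1.6 kcal/mol on the way from the gas phase into the SMD (solvation model based on density) continuum model of toluene, at B3LYP-D3(BJ)/def2-SVP, in electronic energy.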